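Bonds to make in `C[Si](C)(C)[CH:6]=[N+:3]=[N-:8].N#C[C:7]#[C:4]C#N>>C[Si](C)(C)[C@H:6]1[N:3]=[N:8][C:4](C#N)=[C:7]1C#N`: C6-C7 forms and N8-C4 forms. As drawn, from left to right, this step is a 1,3-dipolar cycloaddition of a diazo compound to an alkyne. On the left stands `C[Si](C)(C)[CH:6]=[N+:3]=[N-:8]`, a diazo compound with the atom chain C6, N3, N8. C6 carries one hydrogen and a trimethylsilyl group, N3 has the formal plus charge and N8 the formal minus charge. Its partner is `N#C[C:7]#[C:4]C#N`, an alkyne whose triple bond joins C7 and C4, with a cyano group on each of these two carbons. On the right stands `C[Si](C)(C)[C@H:6]1[N:3]=[N:8][C:4](C#N)=[C:7]1C#N`, a single neutral molecule with a five-membered ring running C6, N3, N8, C4, C7. Nothing is cut outright: every link between atoms drawn on the left is still there on the right. C6-N3 drops to a single bond. C7-C4 drops to a double bond, and the two cyano groups now sit on the doubly bonded ring carbons. C6 is the one saturated ring carbon. Its four neighbours are the hydrogen, the silicon of the trimethylsilyl group, N3 and C7, all different, and the drawing gives this centre a defined configuration. Both formal charges are gone on the product side.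
Both levels are run on one set of geometries, from B3LYP-D3(BJ)/def2-SVP; the comparison is of electronic energies in the gas phase; reaction energies are differences between the separate, relaxed molecules of the two sides. From M06-2X/def2-TZVP to ωB97M-V/def2-TZVP this step's reaction energy goes from -56.4 kcal/mol to -61.9 kcal/mol, a shift of -5.5 kcal/mol. Within the class, over 479 counted steps, the shift has a median of -5.3 kcal/mol, eight of ten from -6.2 kcal/mol to -4.4 kcal/mol; this step is among those counted and lies inside that span. Given a further step of the class, its reaction energy at M06-2X/def2-TZVP less 5.3 kcal/mol stands for the one at ωB97M-V/def2-TZVP, allowing 0.9 kcal/mol, that span's farthest reach from its median; it is the shift's spread that the margin measures: how near either level comes to the true value is another matter. On this step: -56.4 kcal/mol less 5.3 kcal/mol gives -61.7 kcal/mol, where ωB97M-V/def2-TZVP gives -61.9 kcal/mol; 0.2 kcal/mol apart, inside the margin.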